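The forecaster could see the structures, the bonds that change, the level and the medium, and it could see no number of the calculation. The step as drawn is `FC(F)(F)[C:5](=[NH:2])[O:8][CH2:3]/[CH:6]=[CH:7]/F>>FC(F)(F)[C:5]([NH:2][C@H:7](F)[CH:6]=[CH2:3])=[O:8]`. As drawn, from left to right, this step is a [3,3]-sigmatropic rearrangement of an allylic imidate to an amide (the Overman type).

In the reactant, C5 carries the trifluoromethyl group and is joined to N2 by a double bond and to O8 by a single bond. O8 links C5 to C3, C3 is bonded to C6, and C6 is double-bonded to C7, the carbon bearing fluorine. N2-C7 forms and O8-C3 breaks. C5-O8 rises to a double bond, N2-C5 drops to a single bond, C3-C6 rises to a double bond and C6-C7 drops to a single bond.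

From these structures the forecaster reasoned that the gain of an amide carbonyl would drive the step. The forecaster thought that the trifluoromethyl group would draw electron density toward the forming carbonyl and would bring the barrier below that of a plain acetimidate. The fluorine on C7 should hamper bond formation at that carbon by its inductive pull, but it should also stabilise a partial positive charge there through lone-pair donation. The forecaster pictured a transition state with the carbon-oxygen bond cleaved further than the carbon-nitrogen bond would be formed. The forecaster expected the two distances to be close, with O8-C3 slightly the longer of them. The forecaster concluded that the transition state would be central, since both bonds should stand near the midpoint of their change.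

Now the calculation. The path runs in one stage, and the saddle point has a single imaginary frequency of 423i cm-1. Of the stretching of the two forming and breaking bonds in the imaginary mode, N2-C7 makes up 47%, and of the stretching of the two forming and breaking bonds in the imaginary mode, O8-C3 makes up 53%. There the six reacting atoms N2, C5, O8, C3, C6 and C7 form a ring that lies roughly as in the chair form of cyclohexane.

The forming bond is headed for an N2-C7 distance of 1.44 Å at the product end of the path, and the optimised saddle point holds an N2-C7 distance of 2.18 Å at the transition state. The forecast of 2.10 Å for N2-C7 turned out 0.08 Å too short, which counts as a hit. The breaking bond starts from an O8-C3 distance of 1.45 Å at the reactant end of the path. The saddle point then has an O8-C3 distance of 1.98 Å at the transition state. The forecast of 2.20 Å for O8-C3 turned out 0.22 Å too long.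

How far have the bonds come? For this question, the charges are IAO charges and the bond orders are of Wiberg's kind, in the IAO basis, at B3LYP-D3(BJ)/def2-SVP. The ring at the saddle point contains N2-C7 with a bond order of 0.29 at the transition state and O8-C3 with a bond order of 0.37. Around C5 stand C5-O8 with a bond order of 1.38 and N2-C5 with a bond order of 1.56. Along the carbon chain stand C3-C6 with a bond order of 1.44 and C6-C7 with a bond order of 1.44. For the oxygen, the computed charges are O8 with a charge of -0.32 e at the reactant end of the path and O8 with a charge of -0.43 e at the transition state. The nitrogen has N2 with a charge of -0.49 e at the reactant end of the path and N2 with a charge of -0.46 e at the transition state. N2-C7 has covered 29% of the way to its product bond order, and O8-C3 has covered 59% of the way to its product bond order. On average the two forming and breaking bonds stand at 44% of their change in bond order. The blind forecast that the transition state would be central holds: the transition state is central.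

The energies remain. Energies are given in electronic energy at ωB97M-V/def2-TZVP//B3LYP-D3(BJ)/def2-SVP in the gas phase and a barrier is counted from the reactant at its lowest located minimum, unless something else is named. The step as a whole has a reaction energy that comes to -19.2 kcal/mol between the reactant and the product, each at its lowest located minimum, in electronic energy at ωB97M-V/def2-TZVP//B3LYP-D3(BJ)/def2-SVP in the gas phase. The climb to the saddle point comes out as a 35.8 kcal/mol barrier above the reactant at its lowest located minimum, in electronic energy at ωB97M-V/def2-TZVP//B3LYP-D3(BJ)/def2-SVP in the gas phase. The blind forecast of 27.0 kcal/mol for the barrier in electronic energy above the reactant at its lowest located minimum at ωB97M-V/def2-TZVP//B3LYP-D3(BJ)/def2-SVP in the gas phase turned out 8.8 kcal/mol too low.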